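`C=C[C:6]#[N+:7][O-:1].C[C:2]1=[CH:3]CCC1=O>>C=C[C:6]1=[N:7][O:1][C@H:3]2CCC(=O)[C@@:2]12C`

`C=C[C:6]#[N+:7][O-:1].O=C1CC[CH:3]=[C:2]1Br>>C=C[C:6]1=[N:7][O:1][C@H:3]2CCC(=O)[C@@:2]12Br`

Taken from left to right as drawn, each of the two reactions is a 1,3-dipolar cycloaddition of a nitrile oxide to an alkene.

A single group separates the two reactions: the methyl member carries a methyl group on C2 where the bromo member carries a bromo group. On the left-hand side of each reaction stand two separate molecules. One is the same nitrile oxide in both members, with a vinyl group on C6, a C6-N7 triple bond, a formal positive charge on N7 and a formal negative charge on O1. The other is a five-membered ring ketone whose ring double bond joins C2 and C3, with C2 bonded to the ketone carbon. On the right-hand side of each reaction stands one bicyclic molecule, in which a new five-membered ring of C6, N7, O1, C3 and C2 shares the C2-C3 edge with the carbocycle. The right-hand side has two bonds that the left-hand side lacks: C6-C2 and O1-C3. No drawn bond is gone; the C6-N7 triple bond is a double bond on the right-hand side, C2-C3 drops to a single bond, and the formal charges on N7 and O1 are absent. On the left-hand side the changed group sits on C2, an alkene carbon and an atom whose bonds change, next to C3. On the right-hand side it sits on C2 as a ring-fusion carbon bonded to C6, C3 and the ketone carbon.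

Structures are not part of the comparison: reactants and products are those optimised at B3LYP-D3(BJ)/def2-SVP for both levels; neither the kind of energy nor the medium changes: each number is an electronic reaction energy in the gas phase; both reaction energies are defined alike: the difference between the separate, relaxed molecules of the two sides, with the left-hand side subtracted; which member has the lower, that is the more negative, reaction energy is said only for differences above 1.0 kcal/mol.

At B3LYP-D3(BJ)/def2-SVP the methyl member shows a reaction energy of -38.7 kcal/mol, the bromo member one of -40.4 kcal/mol; the two differ by 1.7 kcal/mol, with the bromo member the lower.

The methyl member's reaction energy at ωB97M-V/def2-TZVP amounts to -45.2 kcal/mol, the bromo member's to -45.6 kcal/mol; neither is named as the lower, since 0.4 kcal/mol is too close to call.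

The bromo member's reaction energy less the methyl member's equals the energy of an exchange on paper, in which the bromo member's reaction runs forwards and the methyl member's backwards.

As the level changes, the methyl member's reaction energy shifts by -6.5 kcal/mol, the bromo member's by -5.2 kcal/mol: the difference goes from -1.7 kcal/mol to -0.4 kcal/mol, a change of 1.3 kcal/mol.

For 935 counted pairs from 1,017 reactions of the class, this change of level shifts a reaction energy by 7.1 kcal/mol and the difference within a pair by 0.5 kcal/mol, median sizes; in eight pairs out of ten the difference changes by at most 1.1 kcal/mol; of 676 pairs with a lower member at B3LYP-D3(BJ)/def2-SVP, that member is still the lower at ωB97M-V/def2-TZVP in 588, the other one in none, and the call is too close in 88; this pair is one of the pairs counted for the class.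

If a pair is a new one of this class, estimate the difference at ωB97M-V/def2-TZVP by the one at B3LYP-D3(BJ)/def2-SVP; eight times out of ten the two lie within 1.1 kcal/mol; the lower member stays the lower in 588 of 676 pairs that can be ranked; for a single reaction energy the median shift is 7.1 kcal/mol: at least twice a difference's 0.5 kcal/mol; the accuracy of either level is not what these counts test.

Held against that rule, this pair's difference changes by 1.3 kcal/mol, outside the rule's 1.1 kcal/mol; the ranking that can be given at B3LYP-D3(BJ)/def2-SVP, with the bromo member lower, is too close to call at ωB97M-V/def2-TZVP.

How often such an estimate holds was counted on some computed cases of the class; for further cases it may hold less often.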